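`C/[N:4]=[N+:1](\C)[N-:7]C(=O)C(F)(F)F.Cl[C:3]#[CH:6]`

I start with the ring of five atoms: N4, N1, N7, C3 and C6. Three of them are nitrogens in a chain, and two are the carbons of the alkyne. I write the trifluoroacetyl member down as drawn: `C/[N:4]=[N+:1](\C)[N-:7]C(=O)C(F)(F)F.Cl[C:3]#[CH:6]>>C[N:4]1[N:1](C)[N:7](C(=O)C(F)(F)F)[C:3](Cl)=[CH:6]1`. Then the phenyl member: `C/[N:4]=[N+:1](\C)[N-:7]c1ccccc1.Cl[C:3]#[CH:6]>>C[N:4]1[N:1](C)[N:7](c2ccccc2)[C:3](Cl)=[CH:6]1`.

I read the bonds off these drawings. Two bonds must form: N4-C6 and N7-C3. N4-N1 drops to a single bond, and C3-C6 drops from a triple to a double bond. In the starting chain, N1 carries the positive formal charge and N7 the negative one. C3 holds the chlorine and C6 holds the hydrogen, and the alkyne is identical in both reactions.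

Now the one change. The group on N7 is trifluoroacetyl in one member and phenyl in the other. N7 gains a bond in this step, so the change sits directly on a reacting atom, and on an end of the chain. I have three questions. How high is each barrier? How far has each new bond come at the transition state? What charge sits on the reacting atoms?

I begin with the barrier, and that needs a convention. From here on, energies are given in electronic energy at ωB97M-V/def2-TZVP//B3LYP-D3(BJ)/def2-SVP in the gas phase, unless something else is named, and a barrier is counted from the separated molecules. For the pair, going from the trifluoroacetyl member to the phenyl member raises the barrier in electronic energy above the separated molecules at ωB97M-V/def2-TZVP//B3LYP-D3(BJ)/def2-SVP in the gas phase by 1.8 kcal/mol, from 13.9 kcal/mol to 15.7 kcal/mol. I look at the same pair once more: The barrier in electronic energy above the separated molecules at B3LYP-D3(BJ)/def2-SVP in the gas phase for the phenyl member, 11.7 kcal/mol, is higher than that for the trifluoroacetyl member, 8.3 kcal/mol.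

On to the transition states. I fix my terms: by bond order is meant the Wiberg bond order in the IAO basis, by charge the IAO charge, at B3LYP-D3(BJ)/def2-SVP. I place the two structures on the path: the transition state is early in both members. The group stands on N7. The bond to ask about is N7-C3, and then N4-C6, the other new bond. How much of its change has each one made? The two members are about the same in the share of its change in bond order that N4-C6 has made, the share of its change in bond order that N7-C3 has made and the charge on C6, all at the transition state.

Both members end in the five-membered ring of the product, and there the reaction energy in electronic energy between the separate, relaxed molecules of the two sides at ωB97M-V/def2-TZVP//B3LYP-D3(BJ)/def2-SVP in the gas phase for the phenyl member, -61.5 kcal/mol, is higher than that for the trifluoroacetyl member, -63.2 kcal/mol.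

Now I go atom by atom. N7 holds the changed group, and I take its charge at once: the charge on N7 at the transition state of the trifluoroacetyl member, -0.26 e, is more negative than that at the transition state of the phenyl member, -0.23 e. Next is N4, at the other end of the chain: the charge on N4 at the transition state of the phenyl member, -0.21 e, is more negative than that at the transition state of the trifluoroacetyl member, -0.18 e. Then comes C3, the chlorine-bearing carbon that N7 attaches to: the charge on C3 at the transition state of the trifluoroacetyl member, -0.09 e, is more positive than that at the transition state of the phenyl member, -0.14 e.

Does the charge on C3 go along with the barrier here?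

In this pair the lower barrier in electronic energy above the separated molecules at ωB97M-V/def2-TZVP//B3LYP-D3(BJ)/def2-SVP in the gas phase goes with the less negative charge on C3 at the transition state.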